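`CC[n:1]1[n:8][c:2](C2CC2)[o:3][c:9]1=O`

Start with the ring as drawn, class, and see what sits where. It has five members: N1, N8, C2, O3 and C9. An ethyl group sits on N1, a cyclopropyl group sits on C2, and C9 carries a carbonyl oxygen. Here is the step: `CC[n:1]1[n:8][c:2](C2CC2)[o:3][c:9]1=O>>CC[N-:1][N+:8]#[C:2]C1CC1.O=[C:9]=[O:3]`. As drawn, from left to right, this step is a loss of carbon dioxide from a 1,3,4-oxadiazol-2(3H)-one to a nitrile imine. What has to give way? Two bonds break, C2-O3 and N1-C9. O3 and C9 leave with the carbonyl oxygen as carbon dioxide, and N1, N8 and C2 stay joined in the second product.

How costly should that be? The forecaster reasoned that breaking two ring bonds at once would be costly, because the ring would lose its delocalization. The forecaster judged that the ethyl group and the cyclopropyl group would each change that cost only slightly. And the overall energy change? The forecaster reasoned that carbon dioxide would be a very stable product. It expected the nitrile imine to be a high-energy dipole, and it expected the lost ring conjugation to make the step uphill.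

Now you need a convention: unless the sentence names something else, read every energy as electronic energy at ωB97M-V/def2-TZVP on geometries from B3LYP-D3(BJ)/def2-SVP in the gas phase and every barrier as measured from the reactant at its lowest located minimum. How high is the saddle point, then? The calculation gives a 56.8 kcal/mol barrier at ωB97M-V/def2-TZVP//B3LYP-D3(BJ)/def2-SVP in the gas phase, in electronic energy, above the reactant at its lowest located minimum. The blind forecast of 40.0 kcal/mol for the barrier in electronic energy above the reactant at its lowest located minimum at ωB97M-V/def2-TZVP//B3LYP-D3(BJ)/def2-SVP in the gas phase turned out 16.8 kcal/mol too low.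

Now you change the kind of energy at that saddle point. Adding zero-point energy brings you to a 53.9 kcal/mol barrier at ωB97M-V/def2-TZVP//B3LYP-D3(BJ)/def2-SVP in the gas phase, in electronic energy with zero-point energy, above the reactant at its lowest located minimum. The enthalpy of activation is the enthalpy of the saddle point minus the enthalpy of the reactant. For that kind of energy you have a 54.4 kcal/mol barrier at ωB97M-V/def2-TZVP//B3LYP-D3(BJ)/def2-SVP in the gas phase, in enthalpy, above the reactant at its lowest located minimum. Next comes a 52.9 kcal/mol barrier at ωB97M-V/def2-TZVP//B3LYP-D3(BJ)/def2-SVP in the gas phase, in free energy (harmonic, 1 atm), above the reactant at its lowest located minimum. What about the treatment of the low modes? Here you get a 53.3 kcal/mol barrier at ωB97M-V/def2-TZVP//B3LYP-D3(BJ)/def2-SVP in the gas phase, in free energy (low modes after Grimme, 1 atm), above the reactant at its lowest located minimum. And the standard state? You now have a 52.9 kcal/mol barrier at ωB97M-V/def2-TZVP//B3LYP-D3(BJ)/def2-SVP in the gas phase, in free energy (harmonic, 1 M), above the reactant at its lowest located minimum and a 53.3 kcal/mol barrier at ωB97M-V/def2-TZVP//B3LYP-D3(BJ)/def2-SVP in the gas phase, in free energy (low modes after Grimme, 1 M), above the reactant at its lowest located minimum.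

Next, keep the geometries and change the level. The barrier in electronic energy above the reactant at its lowest located minimum in the gas phase, always with the saddle point and the minima on both sides as optimised at B3LYP-D3(BJ)/def2-SVP, comes to 51.9 kcal/mol at B3LYP-D3(BJ)/def2-SVP, 52.3 kcal/mol at B3LYP-D3(BJ)/6-31G(d), 55.3 kcal/mol at M06-2X/def2-TZVP and 56.8 kcal/mol at ωB97M-V/def2-TZVP. What does each change do beside the level of the geometries? Set against B3LYP-D3(BJ)/def2-SVP, B3LYP-D3(BJ)/6-31G(d)//B3LYP-D3(BJ)/def2-SVP moves the barrier, counted from the reactant at its lowest located minimum, by 0.4 kcal/mol: the two values count as about the same; both barriers are in electronic energy in the gas phase. Set against B3LYP-D3(BJ)/def2-SVP, M06-2X/def2-TZVP//B3LYP-D3(BJ)/def2-SVP raises the barrier, counted from the reactant at its lowest located minimum, by 3.4 kcal/mol; both barriers are in electronic energy in the gas phase.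

Where does the step lead? The path carries a 48.5 kcal/mol reaction energy at ωB97M-V/def2-TZVP//B3LYP-D3(BJ)/def2-SVP in the gas phase, in electronic energy, between the minima at the two ends of the path. It also carries a 42.3 kcal/mol reaction energy at B3LYP-D3(BJ)/def2-SVP in the gas phase, in electronic energy, between the minima at the two ends of the path. The products have a 53.6 kcal/mol reaction energy at ωB97M-V/def2-TZVP//B3LYP-D3(BJ)/def2-SVP in the gas phase, in electronic energy, between the separate, relaxed molecules of the two sides. The blind forecast of 20.0 kcal/mol for the reaction energy in electronic energy between the separate, relaxed molecules of the two sides at ωB97M-V/def2-TZVP//B3LYP-D3(BJ)/def2-SVP in the gas phase turned out 33.6 kcal/mol too low.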